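Given the step `OC[C@H](c1cc2ccoc2cn1)[OH:9].CC(C)[C:5](=O)[n+:6]1ccc(N2CCCC2)cc1.CC(C)[C:8](=O)[O-:7]>>CC(C)[C:5](=O)[O:9][C@H](CO)c1cc2ccoc2cn1.CC(C)[C:8](=O)[OH:7].c1c[n:6]ccc1N1CCCC1`, where does H9 stand between O9 and O7 in the transition structure, and what is the barrier?

The change drawn is an acyl transfer from an acyl pyridinium ion to an alcohol, with a carboxylate taking the proton.

The drawn structures give the frame of the answer. O9 is the oxygen of the secondary hydroxyl group of the substrate, and H9 is its proton. The carbon bearing O9 also carries a hydroxymethyl group and the fused ring system of furan and pyridine. The hydroxyl group of that hydroxymethyl group stands unchanged in the drawn product. C5 is the carbonyl carbon of the isobutyryl group. In the isobutyryl pyrrolidinopyridinium it is bonded to N6, the ring nitrogen with the formal positive charge, and the pyrrolidine ring is attached at the position para to N6. O7 is an oxygen of the isobutyrate, which bears the formal negative charge, and C8 is its carboxylate carbon.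

As drawn, O9-C5 forms and H9-O7 forms, while C5-N6 breaks and O9-H9 breaks. Two questions arise from these changes. Which partner of H9 has the shorter bond to it at the saddle point? And how do the new and old bonds at C5 compare there?

The computed structure shows lengths of 1.95 Å for O9-C5 and 1.11 Å for H9-O7 and 1.53 Å for C5-N6 and 1.32 Å for O9-H9 in the transition state. The bonds that break have C5-N6 of length 1.46 Å in the path's first minimum and O9-H9 measuring 1.01 Å at the start of the path. The bonds that form have O9-C5 measuring 1.37 Å at the product end and H9-O7 measuring 0.98 Å at the path's end.

Bond orders come next: the Wiberg bond orders were taken from GFN2-xTB. At C5 the calculation gives an O9-C5 bond order of 0.33 at the saddle and a C5-N6 bond order of 0.83. Around H9 there is an O9-H9 bond order of 0.27 beside an H9-O7 bond order of 0.56. Within the isobutyrate, the bond between its carboxylate carbon and the oxygen receiving the proton has a C8-O7 bond order of 1.28.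

Then the energy: how large is the barrier, and where does the step finish? Barriers are counted from the minimum at the start of the path, as gas-phase electronic energy; in that minimum the molecules lie together as one complex. Both geometries and energies were taken from OrbMol v2 (a neural network potential). The potential imitates ωB97M-V/def2-TZVPD. Each electronic energy carries a correction from a small network trained on related steps at the potential's target DFT level. The step has a barrier of 10.0 kcal/mol. Its balance is a -7.1 kcal/mol reaction energy, between the path's two minima, the products lying together as one complex. A single arrangement and conformer of the partners was followed, and a lower one may exist. Zero-point energy is missing from the electronic energies, and a hydrogen moves in this step. The path ends with the pyridine off the carbon, and a shallow adduct in between cannot be ruled out at the reference level.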